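Start with the left side of `COC(OC)[C@@H:5]1[CH:3]=[CH:1][CH2:6][CH:10]=[CH:11]1>>COC(OC)[c:5]1[cH:3][cH:1][cH:6][cH:10][cH:11]1.[H][H]`. The ring has six carbons, and two of them, C5 and C6, sit opposite each other and carry no double bond. C5 holds one hydrogen, H5, and a side chain: a single carbon bearing two methoxy groups and a hydrogen. C6 holds two hydrogens, and H6 is the one that leaves. Next to C5 stand C3 and C11, next to C6 stand C1 and C10, and these four carbons make up the two ring double bonds. On the right side the ring is a benzene ring, the side chain is still on C5, and C6 keeps its other hydrogen. The two departing hydrogens have become one molecule. Two bonds break, H5-C5 and C6-H6, and one forms, H5-H6.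

As drawn, from left to right, this step is a loss of dihydrogen from a cyclohexa-1,4-diene to an arene.

How high is the saddle point of this step? From which point is that height taken? Does the answer move with the method, or with a solvent around the molecule?

To fix the terms, the level is ωB97M-V/def2-TZVP//B3LYP-D3(BJ)/def2-SVP in the gas phase and the energies are given in electronic energy, unless something else is named; a barrier is counted from the reactant at its lowest located minimum. For this ring, the calculation finds a barrier in electronic energy above the reactant at its lowest located minimum at ωB97M-V/def2-TZVP//B3LYP-D3(BJ)/def2-SVP in the gas phase that comes to 49.7 kcal/mol.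

The path also has a minimum at its reactant end, and that minimum is a starting point of its own. The same saddle point then shows a barrier in electronic energy above the minimum at the reactant end of the path at ωB97M-V/def2-TZVP//B3LYP-D3(BJ)/def2-SVP in the gas phase that comes to 48.4 kcal/mol.

Now keep the structures as they are and change only the method. The barrier in electronic energy above the reactant at its lowest located minimum in the gas phase, always with the saddle point and the minima on both sides as optimised at B3LYP-D3(BJ)/def2-SVP, comes to 46.1 kcal/mol at B3LYP-D3(BJ)/def2-SVP, 51.4 kcal/mol at M06-2X/6-31G(d), 45.8 kcal/mol at PBE0-D3(BJ)/def2-SVP, 50.9 kcal/mol at ωB97X-D/def2-SVP and 49.7 kcal/mol at ωB97M-V/def2-TZVP.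

Each of these can be set against the method that produced the structures, one at a time. Going from B3LYP-D3(BJ)/def2-SVP to M06-2X/6-31G(d)//B3LYP-D3(BJ)/def2-SVP, in electronic energy in the gas phase, raises the barrier, counted from the reactant at its lowest located minimum, by 5.3 kcal/mol. Next, going from B3LYP-D3(BJ)/def2-SVP to ωB97X-D/def2-SVP//B3LYP-D3(BJ)/def2-SVP, in electronic energy in the gas phase, raises the barrier, counted from the reactant at its lowest located minimum, by 4.8 kcal/mol. The third case reads differently: going from B3LYP-D3(BJ)/def2-SVP to PBE0-D3(BJ)/def2-SVP//B3LYP-D3(BJ)/def2-SVP, in electronic energy in the gas phase, moves the barrier, counted from the reactant at its lowest located minimum, by 0.2 kcal/mol, which counts as about the same.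

Two solvents remain, each treated in two ways. Going from the gas phase to a conductor-like polarizable continuum model of acetonitrile at B3LYP-D3(BJ)/def2-SVP, in electronic energy, moves the barrier, counted from the reactant at its lowest located minimum, by 0.1 kcal/mol, which counts as about the same, and going from the gas phase to the SMD (solvation model based on density) continuum model of acetonitrile at B3LYP-D3(BJ)/def2-SVP, in electronic energy, moves the barrier, counted from the reactant at its lowest located minimum, by 0.2 kcal/mol, which counts as about the same. Then, going from the gas phase to a conductor-like polarizable continuum model of toluene at B3LYP-D3(BJ)/def2-SVP, in electronic energy, moves the barrier, counted from the reactant at its lowest located minimum, by 0.0 kcal/mol, which counts as about the same, and going from the gas phase to the SMD (solvation model based on density) continuum model of toluene at B3LYP-D3(BJ)/def2-SVP, in electronic energy, moves the barrier, counted from the reactant at its lowest located minimum, by 0.3 kcal/mol, which counts as about the same.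

Where does the step lead? Past the saddle point lie the substituted benzene `COC(OC)c1ccccc1` and dihydrogen `[H][H]`. The step ends with a -2.3 kcal/mol reaction energy in electronic energy between the minima at the two ends of the path at ωB97M-V/def2-TZVP//B3LYP-D3(BJ)/def2-SVP in the gas phase. Beside it stands a -5.1 kcal/mol reaction energy in electronic energy between the minima at the two ends of the path at B3LYP-D3(BJ)/def2-SVP in the gas phase.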